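`CO[C:5](C)=[C:2]=O.C1CC([CH:8]=[O:1])C1>>CO[C@@:5]1(C)[C:2](=O)[O:1][C@@H:8]1C1CCC1`

`CO[C:5](C)=[C:2]=O.Fc1cc(F)cc([CH:8]=[O:1])c1>>CO[C@:5]1(C)[C:2](=O)[O:1][C@H:8]1c1cc(F)cc(F)c1`

As drawn, from left to right, either reaction is a [2+2] cycloaddition of a ketene with a carbonyl compound to a beta-lactone.

The single change between the two structures is the group on C8: the cyclobutyl member carries a cyclobutyl ring there, and the 3,5-difluorophenyl member carries a benzene ring with a fluorine atom at each meta position. C8 is the aldehyde carbon and acquires a new bond in the reaction, so the varied group stands directly on a reacting atom. Apart from that group, the aldehyde consists of C8, its hydrogen and the carbonyl oxygen O1. The other reactant is the same molecule in both members: a ketene in which C5 bears a methoxy group and a methyl group, and C2 is double-bonded to C5 and to an oxygen atom. The same changes apply to both members. Two bonds form: C5-C8 joins the ketene's substituted carbon to the aldehyde carbon, and C2-O1 joins the ketene's carbonyl carbon to the aldehyde oxygen. C5-C2 drops to a single bond, and C8-O1 drops to a single bond. Each product contains a four-membered lactone ring of three carbons and one oxygen. In this ring, C2 is the carbonyl carbon, bonded to O1 and C5; C5 keeps the methoxy and methyl groups; C8 keeps its hydrogen and the varied group. Both products are drawn with defined stereochemistry at C5 and at C8.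

The numbers compared are electronic energies in the gas phase; the two barriers have one kind of zero: the separated molecules; no lower barrier is named where the two lie within 1.0 kcal/mol; each structure is the one optimised at B3LYP-D3(BJ)/def2-SVP, whatever the level of its energy. At B3LYP-D3(BJ)/def2-SVP one finds a barrier of 9.5 kcal/mol for the cyclobutyl member and of 8.7 kcal/mol for the 3,5-difluorophenyl member: the two lie 0.8 kcal/mol apart, too close to call. At B3LYP-D3(BJ)/def2-TZVP, the cyclobutyl member has a barrier of 13.0 kcal/mol and the 3,5-difluorophenyl member one of 11.7 kcal/mol, a gap of 1.3 kcal/mol with the 3,5-difluorophenyl member as the lower. The change from B3LYP-D3(BJ)/def2-SVP to B3LYP-D3(BJ)/def2-TZVP moves the cyclobutyl member's barrier by +3.5 kcal/mol and the 3,5-difluorophenyl member's by +3.0 kcal/mol; taken as the 3,5-difluorophenyl member's barrier less the cyclobutyl member's, the gap is -0.8 kcal/mol at B3LYP-D3(BJ)/def2-SVP and -1.3 kcal/mol at B3LYP-D3(BJ)/def2-TZVP, a move of 0.5 kcal/mol. For the 461 pairs counted in this class, which 357 reactions make up, a single barrier moves by a median of 2.8 kcal/mol, the gap of a pair by a median of 0.4 kcal/mol, signs left aside; eight of ten gaps keep within 0.8 kcal/mol; 338 of the pairs have a gap that is called at B3LYP-D3(BJ)/def2-SVP: at B3LYP-D3(BJ)/def2-TZVP the order is kept in 323 of these, turned round in none and too close to call in 15; this pair is one of those counted. Where a further pair of the class comes in, carry the gap over from B3LYP-D3(BJ)/def2-SVP to B3LYP-D3(BJ)/def2-TZVP unchanged and allow 0.8 kcal/mol, which covers eight cases of ten; a single barrier is another matter: its median move, 2.8 kcal/mol, is at least twice the gap's, 0.4 kcal/mol; none of these numbers says how accurate either level is. For this pair the gap's move is 0.5 kcal/mol: within the 0.8 kcal/mol of eight in ten; the order of the two is too close to call at B3LYP-D3(BJ)/def2-SVP and called at B3LYP-D3(BJ)/def2-TZVP, with the 3,5-difluorophenyl member the lower.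

How often such an estimate holds was counted on some computed cases of the class; for further cases it may hold less often.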